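Question: for `C1CC1[C:1]([CH:4]=[CH2:6])=[CH2:3].O=C[C:9](F)=[CH2:8]>>O=C[C@:9]1(F)[CH2:3][C:1](C2CC2)=[CH:4][CH2:6][CH2:8]1` and its four relatives, which differ only in the group on C1, how high is the barrier, and which other quantity changes from member to member along with it?

Two bonds have to be made, C6-C8 and C3-C9. No bond has to be broken outright: C1-C3, C6-C4 and C8-C9 each drop to a single bond, and C4-C1 rises to a double bond. The reacting atoms form a ring of six atoms at the transition state. In every member the partner is `[CH2:8]=[C:9](F)C=O`: C8 is its methylene end, and C9 carries the fluorine and the formyl group.

What differs sits on C1, an inner carbon of the diene. C1 is bonded directly to C3, one of the two carbons of the diene that take up a new bond, and it lies two bonds from C6, the other one. The five dienes as drawn are `[CH2:6]=[CH:4][C:1](=[CH2:3])C1CC1`, `[CH2:6]=[CH:4][C:1](=[CH2:3])S(C)(=O)=O`, `[CH2:6]=[CH:4][C:1](=[CH2:3])C(F)(F)F`, `[CH2:6]=[CH:4][C:1](=[CH2:3])OC(C)=O` and `[CH2:6]=[CH:4][C:1](=[CH2:3])CC`. They sort by the atom bound to C1. Sulfur stands there in the methylsulfonyl member, oxygen in the acetoxy member, and carbon in the other three: a ring carbon in the cyclopropyl member, a carbon with three fluorines in the trifluoromethyl member, and a methylene carbon in the ethyl member.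

Now the energies. Unless something else is named, an energy here is an electronic energy at ωB97M-V/def2-TZVP on geometries from B3LYP-D3(BJ)/def2-SVP in the gas phase and a barrier is counted from the separated molecules. How high is the climb for each member? In rising order of the barrier in electronic energy above the separated molecules at ωB97M-V/def2-TZVP//B3LYP-D3(BJ)/def2-SVP in the gas phase: the methylsulfonyl member, 14.3 kcal/mol; the acetoxy member, 16.1 kcal/mol, and the cyclopropyl member, 16.3 kcal/mol, and the ethyl member, 16.5 kcal/mol, and the trifluoromethyl member, 16.5 kcal/mol, about the same. The spread comes out as a range of 2.2 kcal/mol between the lowest and the highest value of the barrier in electronic energy above the separated molecules at ωB97M-V/def2-TZVP//B3LYP-D3(BJ)/def2-SVP in the gas phase in the series.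

Which quantity can be set beside these barriers? Take the reaction energy, going through the dienes by the atom on C1. With sulfur there, the calculation has a reaction energy for the methylsulfonyl member of -52.6 kcal/mol in electronic energy between the separate, relaxed molecules of the two sides at ωB97M-V/def2-TZVP//B3LYP-D3(BJ)/def2-SVP in the gas phase. With oxygen there, next comes a reaction energy for the acetoxy member of -51.5 kcal/mol in electronic energy between the separate, relaxed molecules of the two sides at ωB97M-V/def2-TZVP//B3LYP-D3(BJ)/def2-SVP in the gas phase. Carbon on C1 occurs three times, and its opening case is a reaction energy for the cyclopropyl member of -50.5 kcal/mol in electronic energy between the separate, relaxed molecules of the two sides at ωB97M-V/def2-TZVP//B3LYP-D3(BJ)/def2-SVP in the gas phase. A second case is a reaction energy for the ethyl member of -50.3 kcal/mol in electronic energy between the separate, relaxed molecules of the two sides at ωB97M-V/def2-TZVP//B3LYP-D3(BJ)/def2-SVP in the gas phase. The third is a reaction energy for the trifluoromethyl member of -52.4 kcal/mol in electronic energy between the separate, relaxed molecules of the two sides at ωB97M-V/def2-TZVP//B3LYP-D3(BJ)/def2-SVP in the gas phase.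

Next, the geometry: how far apart do the atoms of each new bond stand at the saddle point? The optimised structures have 2.07 Å for C6-C8 and 2.55 Å for C3-C9 at the transition state of the methylsulfonyl member, and 2.02 Å for C6-C8 and 2.55 Å for C3-C9 at the transition state of the acetoxy member. The three members with carbon on C1 have 2.05 Å for C6-C8 and 2.54 Å for C3-C9 at the transition state of the cyclopropyl member, 2.03 Å for C6-C8 and 2.55 Å for C3-C9 at the transition state of the ethyl member, and 2.09 Å for C6-C8 and 2.51 Å for C3-C9 at the transition state of the trifluoromethyl member.

Distances are one measure, and bonding is another. For what comes now, charges are IAO charges and bond orders are Wiberg bond orders in the IAO basis, at B3LYP-D3(BJ)/def2-SVP. Which of the two new bonds has come further? C6-C8 stands at 46% of its change in bond order at the transition state of the methylsulfonyl member, and C3-C9 stands at 20% of its change in bond order. C6-C8 stands at 49% of its change in bond order at the transition state of the acetoxy member, and C3-C9 stands at 20% of its change in bond order. With carbon on C1, C6-C8 stands at 47% of its change in bond order at the transition state of the cyclopropyl member, C6-C8 stands at 48% of its change in bond order at the transition state of the ethyl member, and C6-C8 stands at 44% of its change in bond order at the transition state of the trifluoromethyl member. Where on the path does the saddle point stand? In the calculation, the transition state is early in all five members.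

One atom is left to ask about: C3, the carbon bonded directly to C1. What charge does it carry at the saddle point? The calculation assigns C3 with a charge of -0.25 e at the transition state of the methylsulfonyl member, and C3 with a charge of -0.31 e at the transition state of the acetoxy member. The three members with carbon on C1 have C3 with a charge of -0.28 e at the transition state of the cyclopropyl member, C3 with a charge of -0.27 e at the transition state of the ethyl member, and C3 with a charge of -0.26 e at the transition state of the trifluoromethyl member.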